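`C/[CH:1]=[CH:3]\N.C[O:8][CH:4](C)C`

The ring of atoms where the bonds change has four members at the saddle point, C1, C3, O8 and C4, and the reaction as drawn is `C/[CH:1]=[CH:3]\N.C[O:8][CH:4](C)C>>C[O:8][CH:3](N)[CH:1](C)[CH:4](C)C`. The bonds that change in this step: a carbon-carbon bond forms, a carbon-oxygen bond forms, a carbon-oxygen bond breaks and a carbon-carbon double bond becomes a single bond; the members of its class, steps that start from two molecules, drawn from a public data set and recomputed here, share this pattern. Membership goes by the changing bonds and by which of them share an atom, not by what else the molecules bear; the largest member has 10 non-hydrogen atoms. Take the two molecules one at a time. The alkene `C/[CH:1]=[CH:3]\N` has an amino group on one end of its double bond: C3 carries the amino group and one hydrogen, C1 carries a methyl group and one hydrogen, and as drawn those two groups stand on the same side of C3-C1. The ether `C[O:8][CH:4](C)C` has O8 between a methyl group and C4, and C4 is a secondary carbon that carries two methyl groups and one hydrogen. Two bonds form, C4-C1 and O8-C3, and one breaks, C4-O8. C3-C1 drops to a single bond. The ether is cut at C4-O8, and its two fragments end up on the two carbons of the former double bond. New in the product `C[O:8][CH:3](N)[CH:1](C)[CH:4](C)C` are C4-C1 and O8-C3: C3 now bears a methoxy group, the amino group and one hydrogen, and C1 bears a methyl group, an isopropyl group attached through C4, and one hydrogen. Both barriers count from the separated molecules, at B3LYP-D3(BJ)/def2-SVP, with geometries and harmonic frequencies of that level, as ideal gases at 298.15 K and 1 atm each; in this class two molecules meet at the saddle point. From electronic to Gibbs free energy a barrier adds three changes: zero-point energy, thermal enthalpy, and entropy times minus the temperature. For this step the calculation gives 75.0 kcal/mol in electronic energy and 84.9 kcal/mol in free energy: its correction is +9.9 kcal/mol. Taken alone the entropy term amounts to +11.6 kcal/mol; joining two freely moving molecules into one unit at the saddle point trades translation and rotation for vibration. Four in five of 170 counted steps of the class show a correction from +9.8 kcal/mol to +14.2 kcal/mol, median +12.6 kcal/mol; this step's correction lies inside that range. On a further step of the class add 12.6 kcal/mol to the electronic barrier and keep a margin of 2.8 kcal/mol: that held in at least four of five counted steps. 75.0 kcal/mol plus 12.6 kcal/mol makes 87.6 kcal/mol; computed: 84.9 kcal/mol; the gap, 2.7 kcal/mol, lies inside the margin. B3LYP-D3(BJ)/def2-SVP puts this step's electronic barrier too low: on the same geometries ωB97M-V/def2-TZVP gives 85.2 kcal/mol.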